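Here is the step as drawn: `[C-:2]#[O+:4].[H]/N=C(/N)[C:7](=O)[OH:1]>>[H]/N=C(/N)[C:7](=O)[C:2](=[O:4])[OH:1]`. Two bonds have to form, C2-C7 and C2-O1. One has to break, C7-O1. C2-O4 is drawn triple on the left and double on the right. I check the atoms. C2 is the carbon of carbon monoxide, and O4 stays on it. C7 is the carbon of the acid group, and O1 is its hydroxyl oxygen. On the right C2 stands between C7 and O1, so carbon monoxide has entered between those two atoms. The carbon with its two nitrogens stays as drawn on both sides.

At the saddle point three of the four labelled atoms form a ring, and a bond that changes lies outside it. That structure and the minima on both sides come from an optimisation at B3LYP-D3(BJ)/def2-SVP. Every other level here is a single point on those structures. Two questions are open. How high is the barrier at each level? How far does each number stand from the one at the geometry's own level?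

Unless something else is named, an energy here is an electronic energy at B3LYP-D3(BJ)/def2-SVP in the gas phase, and a barrier is counted from the separated molecules. My starting number is a barrier in electronic energy above the separated molecules at B3LYP-D3(BJ)/def2-SVP in the gas phase that comes to 50.9 kcal/mol.

I turn to the single points, and I take the one with the same basis set next. The calculation gives a barrier in electronic energy above the separated molecules at B3LYP/def2-SVP//B3LYP-D3(BJ)/def2-SVP in the gas phase that comes to 53.9 kcal/mol. One single point remains, with another functional and another basis set. There I have a barrier in electronic energy above the separated molecules at ωB97M-V/def2-TZVP//B3LYP-D3(BJ)/def2-SVP in the gas phase that comes to 57.2 kcal/mol.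

Now the second question, in the same order. Set against B3LYP-D3(BJ)/def2-SVP, B3LYP/def2-SVP//B3LYP-D3(BJ)/def2-SVP raises the barrier, counted from the separated molecules, by 3.0 kcal/mol, both in electronic energy in the gas phase. I write down the other shift as well. Set against B3LYP-D3(BJ)/def2-SVP, ωB97M-V/def2-TZVP//B3LYP-D3(BJ)/def2-SVP raises the barrier, counted from the separated molecules, by 6.2 kcal/mol, both in electronic energy in the gas phase.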